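`O=[C:2]=[C:4](Cl)Cl.FC(F)(F)[C:9]#[C:1]C1CCC1`

Two chlorine atoms sit on C4 of the ketene `O=[C:2]=[C:4](Cl)Cl`, and C4 is double-bonded to C2, the carbon that carries the oxygen. In the alkyne `FC(F)(F)[C:9]#[C:1]C1CCC1`, C9 bears the trifluoromethyl group and C1 bears a cyclobutyl group. The reaction as drawn is `O=[C:2]=[C:4](Cl)Cl.FC(F)(F)[C:9]#[C:1]C1CCC1>>O=[C:2]1[C:4](Cl)(Cl)[C:9](C(F)(F)F)=[C:1]1C1CCC1`. Two bonds form, C4-C9 and C2-C1, and a new ring of four atoms closes from C2, C4, C9 and C1. In this ring, the carbon with the two chlorine atoms is joined to the carbon with the trifluoromethyl group, and the carbon with the oxygen is joined to the carbon with the cyclobutyl group. C4-C2 drops to a single bond. C1-C9 is drawn triple in the alkyne and double in the ring. As drawn, from left to right, this step is a [2+2] cycloaddition of a ketene with an alkyne to a cyclobutenone.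

The saddle point and the minima on both sides were optimised at B3LYP-D3(BJ)/def2-SVP, and every other level discussed here is a single point on those geometries. Two questions are open. How high is the barrier at the level of the geometry, and how large is the reaction energy? And what do other levels give for this same saddle point? Unless something else is named, barriers are counted from the separated molecules and given in electronic energy, in the gas phase, at B3LYP-D3(BJ)/def2-SVP. For the geometry's own level, the calculation finds a barrier that comes to 14.4 kcal/mol in electronic energy above the separated molecules at B3LYP-D3(BJ)/def2-SVP in the gas phase. The step as a whole comes out with a reaction energy of -58.6 kcal/mol in electronic energy between the separate, relaxed molecules of the two sides at B3LYP-D3(BJ)/def2-SVP in the gas phase.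

Consider now B3LYP-D3(BJ)/6-31G(d), which differs from the geometry's own level in its basis set alone. Its single point yields a barrier that comes to 13.0 kcal/mol in electronic energy above the separated molecules at B3LYP-D3(BJ)/6-31G(d)//B3LYP-D3(BJ)/def2-SVP in the gas phase. With B3LYP-D3(BJ)/def2-SVP as the reference, B3LYP-D3(BJ)/6-31G(d)//B3LYP-D3(BJ)/def2-SVP gives a barrier, counted from the separated molecules, that is 1.4 kcal/mol lower, in electronic energy in the gas phase. For the two sides of the reaction, the same single point yields a reaction energy of -60.9 kcal/mol in electronic energy between the separate, relaxed molecules of the two sides at B3LYP-D3(BJ)/6-31G(d)//B3LYP-D3(BJ)/def2-SVP in the gas phase.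

Next comes a change of functional on the basis set of the geometry's own level, ωB97X-D/def2-SVP. What does it give for this saddle point? The computed value is a barrier that comes to 19.4 kcal/mol in electronic energy above the separated molecules at ωB97X-D/def2-SVP//B3LYP-D3(BJ)/def2-SVP in the gas phase. With B3LYP-D3(BJ)/def2-SVP as the reference, ωB97X-D/def2-SVP//B3LYP-D3(BJ)/def2-SVP gives a barrier, counted from the separated molecules, that is 5.0 kcal/mol higher, in electronic energy in the gas phase. For the step as a whole, the calculation arrives at a reaction energy of -63.5 kcal/mol in electronic energy between the separate, relaxed molecules of the two sides at ωB97X-D/def2-SVP//B3LYP-D3(BJ)/def2-SVP in the gas phase.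

The remaining level differs from the geometry's own level in both functional and basis set. On the same structures, it gives a barrier that comes to 22.5 kcal/mol in electronic energy above the separated molecules at ωB97M-V/def2-TZVP//B3LYP-D3(BJ)/def2-SVP in the gas phase. Its counterpart for the whole step is a reaction energy of -56.3 kcal/mol in electronic energy between the separate, relaxed molecules of the two sides at ωB97M-V/def2-TZVP//B3LYP-D3(BJ)/def2-SVP in the gas phase. With B3LYP-D3(BJ)/def2-SVP as the reference, ωB97M-V/def2-TZVP//B3LYP-D3(BJ)/def2-SVP gives a barrier, counted from the separated molecules, that is 8.1 kcal/mol higher, in electronic energy in the gas phase.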